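How high is the barrier of the step `c1(OCCOC)c(NC([C@H:2]2COC(=O)N2)=O)cc2c(Nc3ccc(c(Cl)c3)F)ncnc2c1.O=C1c2ccccc2C(=O)[N:9]1[O:1]>>c1(OCCOC)c(NC([C:2]2COC(=O)N2)=O)cc2c(ncnc2Nc2cc(c(cc2)F)Cl)c1.[OH:1][N:9]1C(=O)c2c(cccc2)C1=O`, and how long are C2-H2 and H2-O1 at its transition state?

The forecaster reasoned that the electrophilic oxyl would take H2 from C2 and leave a radical stabilised by the ring nitrogen lone pair and the amide carbonyl group. The drawing shows a hydrogen atom transfer to the phthalimide N-oxyl radical.

C2 belongs to a five-membered ring and is bonded to the ring nitrogen, a ring methylene carbon, the amide carbonyl carbon and H2. O1 is the oxygen on N9 of the phthalimide oxyl. In this step C2-H2 breaks and H2-O1 forms.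

The forecaster expected that radical stabilisation to weaken C2-H2 noticeably compared with an ordinary tertiary position. The forecaster thought the stabilisation would be real but incomplete, because the nitrogen lone pair would be partly tied up in the carbamate and the five-membered ring would limit overlap. The forecaster expected only a fair polar match, since C2 would bear an electron-withdrawing carbonyl group and a carbamate nitrogen. Charge-transfer help at the saddle point should be limited for that reason. The forecaster judged that the new oxygen-hydrogen bond would be moderately strong and that the step would be roughly thermoneutral to mildly exothermic. The forecaster reasoned that zero-point loss of the stretching mode would lower the barrier and that tightening of the two partners would raise the free energy. From these points a single barrier figure was guessed.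

A transfer close to thermoneutral should have a nearly central transition state. The forecaster expected the hydrogen to sit slightly closer to O1 than to C2, because the oxygen-hydrogen bond would be naturally shorter. It guessed one length for the breaking C2-H2 bond and one for the forming H2-O1 bond.

For the numbers below, the zero is the two partners' complex, in gas-phase free energy (low modes treated after Grimme, at 298 K and 1 atm). Both geometries and energies stem from the neural network potential OrbMol v2. The potential was trained to match ωB97M-V/def2-TZVPD. A small network trained on similar steps at the potential's target DFT level corrected each electronic energy.

The step costs a 19.5 kcal/mol barrier. The blind forecast of 15.0 kcal/mol for the barrier lay 4.5 kcal/mol too low. The barrier starts from one arrangement and conformer of the partners, and a lower one is not ruled out.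

O1 is bonded to N9, and the computed structures give N9-O1 measuring 1.25 Å in the path's first minimum, N9-O1 measuring 1.32 Å at the saddle and N9-O1 measuring 1.36 Å at the end of the path.

Next comes the bond that breaks, with C2-H2 at 1.10 Å at the reactant end of the path and C2-H2 measuring 1.31 Å in the transition structure. The guess of 1.30 Å for C2-H2 proved 0.01 Å too short.

The bond that forms has an H2-O1 separation of 0.98 Å at the path's product end and H2-O1 measuring 1.27 Å at the saddle. The forecast of 1.22 Å for H2-O1 came out 0.05 Å too short. A hydrogen bond that is not drawn joins the former H2 to a carbonyl oxygen (two bonds from C2) at the end. A hydrogen bond that is not drawn joins a hydrogen on nitrogen that stays on its atom to a carbonyl oxygen (two bonds from N9) at all three points. The drawing leaves out a hydrogen bond from another hydrogen on nitrogen that stays on its atom to a carbonyl oxygen (two bonds from N9), present at all three points. The thermal terms stem from the uncorrected potential.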